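`c1ccc(C2CC[C:8](=[O+:2][O-:5])[CH2:9]C2)cc1`

The bond H9-O5 has to be made and the bond H9-C9 has to be broken in this reaction: `c1ccc(C2CC[C:8](=[O+:2][O-:5])[CH2:9]C2)cc1>>c1ccc([C@@H]2CC[C:8]([O:2][OH:5])=[CH:9]C2)cc1`. The step drawn here, read from left to right, is a 1,4-shift of a hydrogen from the syn alkyl group of a carbonyl oxide to its end oxygen.

What is the reactant? It is a six-membered carbon ring with two substituents on opposite ring carbons. C8 is the carbon of the carbonyl oxide: it is double-bonded to O2, and O2 is bonded in turn to the end oxygen O5. As drawn, O2 carries a formal positive charge and O5 a formal negative charge. The ring carbon across from C8 bears a phenyl group.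

Which atom gives up the hydrogen? C9 is a ring methylene next to C8, and it bears H9 and one further hydrogen. O5 has O2 as its only bonded neighbour.

What is new in the product? The former H9 is now bonded to O5, and a hydroperoxide group stands on C8. C8-O2 drops to a single bond and C9-C8 rises to a double bond, with one hydrogen left on C9. Both formal charges are gone.

Gas phase, electronic energies, barriers from the reactant at its lowest located minimum; the geometries come from B3LYP-D3(BJ)/def2-SVP. The barrier of this step: 15.1 kcal/mol at B3LYP-D3(BJ)/def2-SVP; 14.8 kcal/mol at ωB97M-V/def2-TZVP; the move, -0.3 kcal/mol. In its class the 63 steps computed alike have a median move of 0.0 kcal/mol; eight of ten moves range from -0.9 kcal/mol to +0.8 kcal/mol: this step lies inside that span. 0.0 kcal/mol: so small is the class's median move between B3LYP-D3(BJ)/def2-SVP and ωB97M-V/def2-TZVP; for a next step of this class computed alike the allowance is what matters, 0.9 kcal/mol around the barrier at B3LYP-D3(BJ)/def2-SVP with the median added; eight of ten or more of the counted steps lay inside. Before anything is added, this step's two barriers stand 0.3 kcal/mol apart; with the median added the sum reads 15.1 kcal/mol and misses by 0.3 kcal/mol: within the allowance. This step is itself among the 63 steps counted.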